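`[CH:7]#[N+:5][CH2-:8].COc1ccccc1[C:2]#[C:1]C>>COc1ccccc1[C:2]1=[C:1](C)[CH2:8][N:5]=[CH:7]1`

`C[C:7]#[N+:5][CH2-:8].COc1ccccc1[C:2]#[C:1]C>>COc1ccccc1[C:2]1=[C:1](C)[CH2:8][N:5]=[C:7]1C`

The two reactions shown share their class: either one, taken from left to right as drawn, is a 1,3-dipolar cycloaddition of a nitrile ylide to an alkyne.

The alkyne is the same in the hydrogen member and the methyl member: a methyl group on C1 and, on C2, a benzene ring with a methoxy group on the ring carbon next to the point of attachment. The other molecule on the left-hand side is the nitrile ylide, a three-atom unit in which C7 is triply bonded to a positively charged N5, and N5 is bonded to C8, a methylene end with the negative charge. So each left-hand side holds two molecules. Each right-hand side is one neutral molecule with a new five-membered ring. Going round that ring, the atoms are C2, C1, C8, N5 and C7, then back to C2. Two bonds form: C7-C2 and C8-C1. No bond is gone outright. C2-C1 is drawn triple on the left-hand side and double on the right-hand side, and the triple bond between carbon and nitrogen in the ylide is likewise drawn double in the ring. Both formal charges are gone. The one group that changes stands on C7: a hydrogen in the hydrogen member, a methyl group in the methyl member. That puts it directly on an atom whose bonds change. On the left-hand side it stands on the triply bonded carbon of the ylide; on the right-hand side, on the ring carbon joined to C2 and double-bonded to N5.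

Either member's reaction energy is a difference between the separate, relaxed molecules of the two sides: right-hand side less left-hand side; two reaction energies within 1.0 kcal/mol of each other are too close to call; otherwise the more negative one is named as the lower; only the medium changes; the reaction energies stay electronic and at B3LYP-D3(BJ)/def2-SVP; structures are not part of the comparison: reactants and products are the gas-phase ones in both media.

Taken in the gas phase, the reaction energy is -89.9 kcal/mol in the hydrogen member's case and -91.2 kcal/mol in the methyl member's, so that the methyl member lies 1.3 kcal/mol lower.

The reaction energies in a conductor-like polarizable continuum model of toluene are -89.1 kcal/mol (the hydrogen member) and -90.5 kcal/mol (the methyl member), so that the methyl member lies 1.4 kcal/mol lower.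

The difference, the methyl member's reaction energy less the hydrogen member's, is itself a reaction energy: that of a formal exchange, the methyl member's reaction run forwards and the hydrogen member's run backwards.

On going from the gas phase to the conductor-like model of toluene the reaction energy of the hydrogen member shifts by +0.8 kcal/mol, the one of the methyl member by +0.7 kcal/mol; the difference between the two changes by 0.1 kcal/mol, from -1.3 kcal/mol to -1.4 kcal/mol.

From 305 reactions of this class 330 pairs were formed and counted: signs aside, the median is 0.6 kcal/mol for a reaction energy's shift and 0.2 kcal/mol for a difference's change, and 0.3 kcal/mol bounds the change in eight pairs out of ten; of 193 pairs with a lower member in the gas phase, that member is still the lower in the conductor-like model of toluene in 183, the other one in none, and the call is too close in 10; the pairs counted for the class include this pair.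

For one more pair from the class, carry the difference in the gas phase over unchanged; eight times out of ten the difference in the conductor-like model of toluene lies within 0.3 kcal/mol of that; the ranking is kept in 183 of 193 ranked pairs; one reaction energy alone shifts by 0.6 kcal/mol in the median, at least double the 0.2 kcal/mol of a difference; the counts compare one setting with the other and give no verdict on the continuum model.

This pair: a change of 0.1 kcal/mol in the difference, within the 0.3 kcal/mol that covers eight pairs in ten; and the methyl member keeps the lower reaction energy from the gas phase to the conductor-like model of toluene.

How often such an estimate holds was counted on some computed cases of the class; for further cases it may hold less often.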